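The forecaster's first look fell on this drawing: `CC[S@:9]([CH2:3][CH3:4])=[N:8]C(=O)c1c(F)c(F)c(F)c(F)c1F>>[CH2:4]=[CH2:3].CC[S:9][NH:8]C(=O)c1c(F)c(F)c(F)c(F)c1F`. The forecaster pictured N8 reaching back for H4 on C4 while C3-S9 broke. As drawn, from left to right, this step is a syn elimination of a sulfilimine over five centres, the nitrogen taking the beta hydrogen, giving an alkene and a sulfenamide.

What can be read off the drawing with certainty? S9 carries two ethyl groups, and C3 and C4 belong to one of them. H4 is one of the hydrogens on C4. N8 carries an acyl group. The carbonyl of that group is bonded to a ring with five fluorine atoms. As drawn, H4-N8 forms while H4-C4 and C3-S9 break, C4-C3 rises to a double bond, and N8-S9 drops to a single bond.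

What, then, has to be known about the climb? The forecaster reasoned that the carbonyl would pull on the lone pair of N8 and that the fluorinated ring would add to this pull. A poorer internal base should make the hydrogen transfer harder and push the barrier up. The same pull should also make the sulfur-nitrogen fragment a better leaving unit. It reasoned that the ethyl group would give no extra help from the carbon end. The forecaster guessed a value for the barrier from this balance.

And the transition state? The forecaster expected C3-S9 to be stretched there, thinking of carbon-sulfur bonds as long and soft. It expected H4 to be shared between C4 and N8. The forecaster concluded that a transition state with these two features would be central.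

Each of these claims needs its number. The level is ωB97M-V/def2-TZVP//B3LYP-D3(BJ)/def2-SVP in the gas phase, the energies are given in electronic energy and a barrier is counted from the reactant at its lowest located minimum, unless something else is named. The overall balance of the step comes to a 4.7 kcal/mol reaction energy in electronic energy between the separate, relaxed molecules of the two sides at ωB97M-V/def2-TZVP//B3LYP-D3(BJ)/def2-SVP in the gas phase. How high is the climb on the way there? The calculation arrives at a barrier that comes to 37.2 kcal/mol in electronic energy above the reactant at its lowest located minimum at ωB97M-V/def2-TZVP//B3LYP-D3(BJ)/def2-SVP in the gas phase. The blind forecast of 30.0 kcal/mol for the barrier in electronic energy above the reactant at its lowest located minimum at ωB97M-V/def2-TZVP//B3LYP-D3(BJ)/def2-SVP in the gas phase lies 7.2 kcal/mol under the calculated value.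

Is the structure behind that number a true saddle point? The optimised structure has a single imaginary frequency of 783i cm-1. Which atoms move in that mode? H4-N8 makes up 57% of the stretching of the three forming and breaking bonds in the imaginary mode, and H4-C4 makes up 41% of the stretching of the three forming and breaking bonds in the imaginary mode. C3-S9 makes up 2% of the stretching of the three forming and breaking bonds in the imaginary mode.

How long are the bonds in question? Along the bond to sulfur the path runs from a C3-S9 distance of 1.83 Å at the reactant end of the path to a C3-S9 distance of 2.37 Å at the transition state. The forecast of 2.30 Å for C3-S9 is 0.07 Å shorter than the calculated value and counts as a hit. The bond that H4 leaves runs from an H4-C4 distance of 1.10 Å at the reactant end of the path to an H4-C4 distance of 1.28 Å at the transition state. On the nitrogen side the computed path runs from an H4-N8 distance of 1.44 Å to an H4-N8 distance of 1.02 Å at the product end of the path. The blind forecast of 1.35 Å for H4-N8 at the transition state is 0.09 Å shorter than the calculated value and counts as a hit.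

Lengths alone leave open how much bonding remains, and that needs a second measure. The bond orders are of Wiberg's kind, in the IAO basis and the charges are IAO charges, at B3LYP-D3(BJ)/def2-SVP. The saddle point carries H4-N8 with a bond order of 0.34 at the transition state, H4-C4 with a bond order of 0.55 and C3-S9 with a bond order of 0.46. Between the two carbons the structure has C4-C3 with a bond order of 1.35.

Does the path pause anywhere? Along the path the bonds change in one stage, and along the path H4-C4 and H4-N8 change together. At the transition state, H4-C4 and H4-N8 are about equally far along. How far has each bond come? H4-N8 has made 39% of its change in bond order at the transition state, and H4-C4 has made 42% of its change in bond order. C3-S9 has made 50% of its change in bond order. The three forming and breaking bonds have made 44% of their change in bond order on average, with a synchronicity of 0.93 at the transition state. One question remains, the look of the saddle point as a whole. The blind forecast that the transition state would be central holds: the transition state is central.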